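The bonds that have to break in `C[C:5]1=[C:7](c2cccc(C#N)c2)[N:6](C)[C:3](=[O:4])[C:8]1=O>>C[C:5](/[C:7](c1cccc(C#N)c1)=[N:6]/C)=[C:8]=O.[C-:3]#[O+:4]` are N6-C3 and C3-C8. The step drawn here, read from left to right, is a loss of carbon monoxide from a pyrrole-2,3-dione to an imidoylketene. Notes on the left side of the arrow come next. The reactant holds a five-membered ring, read round as N6, C3, C8, C5, C7. C3 carries O4 as a carbonyl oxygen and is bonded to N6, so this part of the ring is an amide. C8 is the neighbouring ketone carbon, with its own carbonyl oxygen. C5 and C7 share the ring double bond. C5 bears a methyl group. C7 bears a six-membered aryl ring with a cyano group meta to the point of attachment, and C7 is also bonded to N6. N6 bears another methyl group, which gives it three carbon neighbours: C3, C7 and that methyl carbon. The aryl ring, the cyano group and both methyl groups keep all their bonds, and no hydrogen moves.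

The right side of the arrow has two molecules. C3 and O4 leave the ring as carbon monoxide, `[C-:3]#[O+:4]`, where C3-O4 is a triple bond, drawn with a negative charge on C3 and a positive charge on O4. The ring is gone, and what remains is the open-chain `C/[N:6]=[C:7](/[C:5](C)=[C:8]=O)c1cccc(C#N)c1`. N6-C7 rises to a double bond, which makes N6 an imine nitrogen bearing its methyl group. C5-C7 drops to a single bond. C8-C5 rises to a double bond, and C8 now has double bonds to both C5 and its oxygen: this is the new ketene unit, with C5 bearing the methyl group and C7.

Barriers from the reactant at its lowest located minimum, in electronic energy, in the gas phase, on geometries optimised at B3LYP-D3(BJ)/def2-SVP. The barrier of this step: 49.9 kcal/mol at B3LYP-D3(BJ)/def2-SVP; 44.6 kcal/mol at B3LYP-D3(BJ)/def2-TZVP; the move, -5.3 kcal/mol. Over 125 steps of the class, computed alike, that change has a median of -5.1 kcal/mol; its middle eight tenths run from -5.6 kcal/mol to -4.6 kcal/mol: this step lies inside that span. The barrier at B3LYP-D3(BJ)/def2-SVP with the class's median added came within 0.5 kcal/mol of the barrier at B3LYP-D3(BJ)/def2-TZVP in eight of ten or more of these steps: allow for as much on a next step of the class. This step's own sum, 44.8 kcal/mol, misses its barrier at B3LYP-D3(BJ)/def2-TZVP by 0.2 kcal/mol: within the allowance; taken as it is, the barrier at B3LYP-D3(BJ)/def2-SVP misses that at B3LYP-D3(BJ)/def2-TZVP by 5.3 kcal/mol; this step is itself among the 125 steps counted.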